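`CC[S@@H+:4][Si-:2](c1ccco1)c1ccco1`

Start with what sits on the reacting atoms. S4 carries an ethyl group, H4 and Si2, three bonds in all, and a formal plus charge. Si2, right next to it, carries two furan rings, each joined through the ring carbon beside the oxygen, plus S4, also three bonds, and a formal minus charge. H4 is the one hydrogen on either atom.

The step as drawn: `CC[S@@H+:4][Si-:2](c1ccco1)c1ccco1>>CC[S:4][SiH:2](c1ccco1)c1ccco1`.

Reading across, the S4-H4 bond breaks and the Si2-H4 bond forms. On the right, Si2 has four bonds, S4 has two, and both formal charges are gone. As drawn, from left to right, this step is a shift of a hydrogen from sulfur to silicon in the Lewis adduct of a silylene with a single thiol molecule, the second half of the insertion into the S-H bond, computed in the gas phase.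

Open questions for these notes: how high is the barrier for moving H4 across? And how many different numbers can one saddle point carry under that name? What happens to the number with the kind of energy, with the level, with a continuum solvent?

Unless something else is named, barriers are counted from the minimum at the reactant end of the path and given in electronic energy, in the gas phase, at ωB97M-V/def2-TZVP//B3LYP-D3(BJ)/def2-SVP. For this shift the calculation gives an 18.6 kcal/mol barrier at ωB97M-V/def2-TZVP//B3LYP-D3(BJ)/def2-SVP in the gas phase, in electronic energy, above the minimum at the reactant end of the path.

Now up the ladder of energy kinds, same saddle point, same minimum. The first rung is a 16.7 kcal/mol barrier at ωB97M-V/def2-TZVP//B3LYP-D3(BJ)/def2-SVP in the gas phase, in electronic energy with zero-point energy, above the minimum at the reactant end of the path.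

Enthalpy of activation, for my own use: the enthalpy of the saddle point minus that of the reactant minimum, so the electronic difference plus the zero-point and thermal terms, pressure-volume term included.

The step then has a 16.4 kcal/mol barrier at ωB97M-V/def2-TZVP//B3LYP-D3(BJ)/def2-SVP in the gas phase, in enthalpy, above the minimum at the reactant end of the path.

Free energy comes in four variants. The plain version is a 17.1 kcal/mol barrier at ωB97M-V/def2-TZVP//B3LYP-D3(BJ)/def2-SVP in the gas phase, in free energy (harmonic, 1 atm), above the minimum at the reactant end of the path. Changing the standard state gives a 17.1 kcal/mol barrier at ωB97M-V/def2-TZVP//B3LYP-D3(BJ)/def2-SVP in the gas phase, in free energy (harmonic, 1 M), above the minimum at the reactant end of the path. Switching the low modes to the Grimme treatment gives a 17.1 kcal/mol barrier at ωB97M-V/def2-TZVP//B3LYP-D3(BJ)/def2-SVP in the gas phase, in free energy (low modes after Grimme, 1 atm), above the minimum at the reactant end of the path. Changing the standard state once more gives a 17.1 kcal/mol barrier at ωB97M-V/def2-TZVP//B3LYP-D3(BJ)/def2-SVP in the gas phase, in free energy (low modes after Grimme, 1 M), above the minimum at the reactant end of the path.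

Next, the geometries stay put and the level changes. With the saddle point and the minima on both sides kept as optimised at B3LYP-D3(BJ)/def2-SVP, the barrier in electronic energy above the minimum at the reactant end of the path in the gas phase comes to 15.3 kcal/mol at B3LYP-D3(BJ)/def2-SVP, 18.7 kcal/mol at M06-2X/6-311+G(d,p), 16.2 kcal/mol at ωB97X-D/def2-SVP and 18.6 kcal/mol at ωB97M-V/def2-TZVP. Set against the level of the geometries, going from B3LYP-D3(BJ)/def2-SVP to M06-2X/6-311+G(d,p)//B3LYP-D3(BJ)/def2-SVP, in electronic energy in the gas phase, raises the barrier, counted from the minimum at the reactant end of the path, by 3.4 kcal/mol. For the other functional on the small basis, going from B3LYP-D3(BJ)/def2-SVP to ωB97X-D/def2-SVP//B3LYP-D3(BJ)/def2-SVP, in electronic energy in the gas phase, moves the barrier, counted from the minimum at the reactant end of the path, by 0.9 kcal/mol: the two values count as about the same.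

Last come the continuum treatments, two solvents with two models each. With the first solvent, going from the gas phase to a conductor-like polarizable continuum model of acetonitrile at B3LYP-D3(BJ)/def2-SVP, in electronic energy, raises the barrier, counted from the minimum at the reactant end of the path, by 3.3 kcal/mol. Staying with it, going from the gas phase to the SMD (solvation model based on density) continuum model of acetonitrile at B3LYP-D3(BJ)/def2-SVP, in electronic energy, raises the barrier, counted from the minimum at the reactant end of the path, by 2.8 kcal/mol. Moving to the second solvent, going from the gas phase to a conductor-like polarizable continuum model of toluene at B3LYP-D3(BJ)/def2-SVP, in electronic energy, raises the barrier, counted from the minimum at the reactant end of the path, by 1.8 kcal/mol. Staying with that one, going from the gas phase to the SMD (solvation model based on density) continuum model of toluene at B3LYP-D3(BJ)/def2-SVP, in electronic energy, moves the barrier, counted from the minimum at the reactant end of the path, by 1.0 kcal/mol: the two values count as about the same.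

Where does the step lead? It ends at the neutral product on the right of the drawing.

The step has a reaction energy of -42.5 kcal/mol at B3LYP-D3(BJ)/def2-SVP in the gas phase, in electronic energy, between the minima at the two ends of the path. It also has a reaction energy of -45.6 kcal/mol at ωB97M-V/def2-TZVP//B3LYP-D3(BJ)/def2-SVP in the gas phase, in electronic energy, between the minima at the two ends of the path.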